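How high is the barrier of the step `n1c2c(O)cccc2[nH]c1[C@H]1CC(=O)N([C@@H:1]1c1ccccc1)C.c12c(cccc1)C(=O)[N:8](C2=O)[O:7]>>c1(ccccc1)[C:1]1N(C(C[C@@H]1c1[nH]c2cccc(O)c2n1)=O)C.c12c(cccc1)C(=O)[N:8](C2=O)[OH:7]`? On the left, the substrate carries H1 on C1, a carbon of a five-membered lactam ring. C1 is bonded to the ring nitrogen, which bears a methyl group, and C1 also holds a phenyl group. The other ring neighbour of C1 carries a benzimidazole group with a hydroxyl substituent. In the phthalimide oxyl, O7 is bonded to N8, and N8 is flanked by the two carbonyl groups of an imide ring fused to a benzene ring. On the right, C1 is drawn as a radical centre and the former H1 is bonded to O7. The reaction is a hydrogen atom transfer to the phthalimide N-oxyl radical. The new bond is H1-O7, and the bond that breaks is C1-H1. How long are these two bonds at the saddle point? And does N8-O7, drawn single on both sides, differ in length among the three structures? The substrate has C1-H1 measuring 1.10 Å at the reactant end of the path. H1 is held between C1 and O7, with 1.31 Å for H1-O7 and 1.28 Å for C1-H1 at the transition state. In the product, the new hydroxyl group of the imide has H1-O7 of length 0.98 Å at the product end of the path. The nitrogen-oxygen bond of the imide has N8-O7 at 1.25 Å at the reactant end of the path, N8-O7 measuring 1.32 Å at the saddle and N8-O7 measuring 1.36 Å at the product end. What remains open is the energy of the step. For the energies, gas-phase electronic energy is meant, counted from the two partners' complex. The energies and geometries were produced by OrbMol v2 (a neural network potential). The potential aims to copy ωB97M-V with def2-TZVPD. Each electronic energy includes a correction from a small network trained on similar steps at the potential's target DFT level. The calculation gives the step an 18.3 kcal/mol barrier. Computed for the step as a whole is a reaction energy that comes to 0.7 kcal/mol, between the path's two minima, where the products stay together as one complex. Only one starting arrangement and conformer of the partners was followed. The electronic energies include no zero-point energy, while a hydrogen moves in this step. The drawing leaves out a hydrogen bond from a hydrogen on nitrogen that stays on its atom to a carbonyl oxygen (two bonds from N8), present at the end. The drawing leaves out a hydrogen bond from the former H1 to a nitrogen (one bond from C1), present at the end.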